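The bonds to be made and broken carry their atom labels in the reaction as drawn: `O=[N+]([O-])c1ccc([N:4]=[N+:1]=[N-:5])cc1.NC(=O)[CH:9]=[CH2:6]>>NC(=O)[C@@H:9]1[N:5]=[N:1][N:4](c2ccc([N+](=O)[O-])cc2)[CH2:6]1`. The step drawn here, read from left to right, is a 1,3-dipolar cycloaddition of an azide to an alkene. The two new bonds are N4-C6 and N5-C9. No bond breaks outright; the other changes lie within the azide chain and the alkene. The first molecule is an aryl azide: a benzene ring bears the chain of N4, N1 and N5 on one carbon and a nitro group on the carbon para to it. N4 is the nitrogen attached to the ring, N1 is the middle nitrogen, with a formal positive charge, and N5 is the terminal nitrogen, with a formal negative charge. N4-N1 and N5-N1 are both drawn as double bonds in this molecule. The second molecule is acrylamide. C6 is its methylene end, with two hydrogens, and C9 bears one hydrogen and a primary amide group, whose carbonyl carbon is bonded directly to C9. The pairing of the ends is fixed by the drawn product: the ring-bearing nitrogen N4 bonds to the methylene end C6, and the terminal nitrogen N5 bonds to the amide-bearing carbon C9. N4-N1 drops to a single bond, and C6-C9 drops to a single bond. N5-N1 is drawn as a double bond on both sides of the arrow. The nitro group and the amide group are drawn the same on both sides. The product holds a new five-membered ring of C9, N5, N1, N4 and C6, and the two formal charges of the azide chain are gone. N4 now bears the aryl group, N1 and C6, while C9 bears the amide group, one hydrogen, N5 and C6, and is a stereocentre. In this class two molecules meet at the saddle point; level, geometries and harmonic frequencies: B3LYP-D3(BJ)/def2-SVP; ideal gases, 298.15 K, 1 atm each; barriers count from the separated molecules. The Gibbs free energy of activation is the electronic barrier plus the changes in zero-point energy and thermal enthalpy, plus the entropy term, which is minus the temperature times the change in entropy. In electronic energy 9.7 kcal/mol, in free energy 23.1 kcal/mol: this reaction's correction comes to +13.4 kcal/mol. The entropy term alone comes to +12.7 kcal/mol: at the saddle point two molecules move as one unit, and free motion has turned into vibration. 470 reactions counted for the class: a median correction of +13.9 kcal/mol, four in five between +12.9 kcal/mol and +15.1 kcal/mol; here it lies inside that range. For a further reaction of the class: its electronic barrier plus 13.9 kcal/mol, margin 1.2 kcal/mol: enough in at least four of five counted reactions. Here: 23.6 kcal/mol by the sum, 23.1 kcal/mol by the calculation: 0.5 kcal/mol apart, inside the margin.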